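Here is `C[C@@H]1C[CH2:1][N:4]([C:5](=[O:3])[CH2:7][CH2:2]Sc2nc3cc(Cl)ccc3o2)[CH2:6]1`, compound P. I start at the far end, at the benzoxazole with a chlorine on its benzene ring. The carbon between the oxazole oxygen and nitrogen carries a sulfur. From the sulfur I step to C2, then to C7, then to the carbonyl carbon C5, which holds O3. Next comes N4, inside a pyrrolidine ring. That ring has a methyl group on the carbon bonded to C6.

Now `Oc1nc(-c2cccc(F)c2)s[c:12]1[C:13]([N:8]1[CH2:10]CO[CH2:11]1)=[O:9]`, compound Q. I start at the phenyl ring with its meta fluorine. It sits on the thiazole carbon between sulfur and nitrogen. Across the thiazole, C12 is bonded to sulfur and to a carbon with a hydroxy group. C12 carries the carbonyl carbon C13, which holds O9 and goes on to N8. N8 lies in an oxazolidine ring, and the ring oxygen sits on C11.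

The step, each time, is a turn around the carbon-nitrogen bond of a tertiary amide. I see the same pattern at both axes: a carbonyl, and a nitrogen inside a saturated ring with methylene carbons on it. Both geometries and energies come from a neural network potential, OrbMol v2. Now I compare the neighbours. C5 holds the methylene C7, and C13 holds the aromatic C12. C1 and C6 are bonded to ring carbons, and C11 is bonded to the ring oxygen. The molecules differ in more than the groups beside the axis.

I take compound P first and ask which ring carbon faces the oxygen. In the first minimum C1 of compound P stands on the side of O3, and in the second minimum C6 does. The dihedral angle O3-C5-N4-C1 of compound P is about 0° in the first minimum, 56° in the transition state and about 170° in the second minimum. The dihedral angle O3-C5-N4-C6 of compound P moves from about -175° through -60° at the saddle point to about 0°. At the transition state C1 and C6 of compound P straddle the carbonyl plane and lean toward O3. What does the turning bond do? At the transition state C5-N4 of compound P comes to 1.44 Å; it is 1.35 Å in the first minimum and 1.35 Å in the second minimum. The total of the bond angles around N4 of compound P reads about 330° in the transition state, against 360° in the first minimum and 360° in the second minimum. I look at the carbonyl carbon's other bond. In the first minimum C5-C7 of compound P is 1.52 Å, at the saddle point 1.50 Å, in the second minimum 1.52 Å. At the transition state the dihedral angle N4-C5-C7-C2 of compound P comes to 175°; it is about 165° in the first minimum and about 125° in the second minimum, and a turn about C5-C7 of compound P comes with the motion. Gas-phase electronic energy is meant, measured from the starting form. I read a climb of 18.1 kcal/mol to the saddle point for compound P. One starting conformer of each molecule was followed. The end minus the start of compound P is 0.3 kcal/mol, too little to call one the lower. I note one thing about the numbers. OrbMol v2 imitates ωB97M-V with def2-TZVPD.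

I go through compound Q in the same order. The side of O9 of compound Q is held by C11 in the first minimum and by C10 in the second minimum. At the saddle point the dihedral angle O9-C13-N8-C10 of compound Q comes to 60°; it is about -175° in the first minimum and about 0° in the second minimum. The torsion O9-C13-N8-C11 of compound Q reads -59° in the transition state, against about 5° in the first minimum and about -165° in the second minimum. At the transition state C11 and C10 of compound Q straddle the carbonyl plane and lean toward O9. C13-N8 of compound Q is 1.35 Å in the first minimum, 1.43 Å at the saddle point and 1.35 Å in the second minimum. The total of the bond angles around N8 of compound Q goes from 360° in the first minimum to about 330° at the transition state and to 358° in the second minimum. C13-O9 of compound Q reads 1.23 Å in the transition state, against 1.24 Å in the first minimum and 1.24 Å in the second minimum. In the first minimum C13-C12 of compound Q is 1.46 Å, at the transition state 1.43 Å, in the second minimum 1.46 Å. The path here gives a 12.9 kcal/mol barrier for compound Q. End minus start of compound Q is 0.4 kcal/mol, too little to call one the lower. A single saddle point was computed in each molecule, and more may exist. I set the barriers side by side. The barrier of compound P is 5.2 kcal/mol higher than that of compound Q.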